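Two bonds have to be made in `C[Si](C)(C)C[N:5]=[N+:3]=[N-:7].O=[N+]([O-])[CH:1]=[CH2:8]>>C[Si](C)(C)C[N:5]1[N:3]=[N:7][C@H:1]([N+](=O)[O-])[CH2:8]1`: N5-C8 and N7-C1. The drawing marks neither partner as losing a bond outright. C8-C1 and N5-N3 each drop to a single bond.

The alkene `[CH2:8]=[CH:1][N+](=O)[O-]` brings C1, which carries the nitro group, and C8, its methylene end. The azide `C[Si](C)(C)C[N:5]=[N+:3]=[N-:7]` brings N5, which carries the trimethylsilylmethyl group, and the terminal N7. The step drawn here, read from left to right, is a 1,3-dipolar cycloaddition of an azide to an alkene. In the product `C[Si](C)(C)C[N:5]1[CH2:8][C@@H:1]([N+](=O)[O-])[N:7]=[N:3]1`, N5 is joined to C8 and N7 to C1, and the five-membered ring holds three nitrogens and two carbons, with the nitro group on the carbon next to N7.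

Where do the structures of this step come from? The saddle point and the minima on both sides were optimised at B3LYP-D3(BJ)/def2-SVP in the gas phase, and every other level here is a single point on those structures. Two questions are open. How high is the barrier, and what energy lies between the two sides? And how far do these numbers differ from level to level?

Begin with the level that found the geometry. The setting, unless another is named: electronic energy, B3LYP-D3(BJ)/def2-SVP, the gas phase, with a barrier measured from the separated molecules. The step has a barrier that comes to 5.4 kcal/mol in electronic energy above the separated molecules at B3LYP-D3(BJ)/def2-SVP in the gas phase. Between its two sides the calculation finds a -30.1 kcal/mol reaction energy in electronic energy between the separate, relaxed molecules of the two sides at B3LYP-D3(BJ)/def2-SVP in the gas phase.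

The remaining levels come one functional after another, beginning with B3LYP/6-31G(d). What does it give for the step on those geometries? The answer is a barrier that comes to 13.5 kcal/mol in electronic energy above the separated molecules at B3LYP/6-31G(d)//B3LYP-D3(BJ)/def2-SVP in the gas phase. The two sides come with a -23.2 kcal/mol reaction energy in electronic energy between the separate, relaxed molecules of the two sides at B3LYP/6-31G(d)//B3LYP-D3(BJ)/def2-SVP in the gas phase. How large is the shift? Set against B3LYP-D3(BJ)/def2-SVP, B3LYP/6-31G(d)//B3LYP-D3(BJ)/def2-SVP raises the barrier, counted from the separated molecules, by 8.1 kcal/mol; both barriers are in electronic energy in the gas phase.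

Now the structures go to M06-2X/6-311+G(d,p), another functional with another basis set. What barrier belongs to the step now? On the same geometries the calculation yields a barrier that comes to 10.3 kcal/mol in electronic energy above the separated molecules at M06-2X/6-311+G(d,p)//B3LYP-D3(BJ)/def2-SVP in the gas phase. For the two sides there is a -32.1 kcal/mol reaction energy in electronic energy between the separate, relaxed molecules of the two sides at M06-2X/6-311+G(d,p)//B3LYP-D3(BJ)/def2-SVP in the gas phase. And the shift? Set against B3LYP-D3(BJ)/def2-SVP, M06-2X/6-311+G(d,p)//B3LYP-D3(BJ)/def2-SVP raises the barrier, counted from the separated molecules, by 4.9 kcal/mol; both barriers are in electronic energy in the gas phase.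

One level remains, ωB97X-D/def2-SVP, which shares its basis set with the level of the geometry. What does it give for the step? On the same geometries the step shows a barrier that comes to 9.1 kcal/mol in electronic energy above the separated molecules at ωB97X-D/def2-SVP//B3LYP-D3(BJ)/def2-SVP in the gas phase. Between the two sides stands a -36.1 kcal/mol reaction energy in electronic energy between the separate, relaxed molecules of the two sides at ωB97X-D/def2-SVP//B3LYP-D3(BJ)/def2-SVP in the gas phase. What is the last shift? Set against B3LYP-D3(BJ)/def2-SVP, ωB97X-D/def2-SVP//B3LYP-D3(BJ)/def2-SVP raises the barrier, counted from the separated molecules, by 3.7 kcal/mol; both barriers are in electronic energy in the gas phase.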